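Which bonds have to be made and broken when this diazo compound meets this alkene, and what do I allow for on the barrier of the step?

Here is the reaction as drawn: `COC(=O)[C:6](C#N)=[N+:5]=[N-:4].CO[CH:2]=[CH2:3]>>COC(=O)[C@@:6]1(C#N)[N:5]=[N:4][C@H:2](OC)[CH2:3]1`. The step drawn here, read from left to right, is a 1,3-dipolar cycloaddition of a diazo compound to an alkene.

Let us start with the bonds, taking them by their labels. Two new bonds have to be made: C6-C3 and N4-C2. No bond has to break outright. C6-N5 drops to a single bond, and C3-C2 drops to a single bond as well. N5-N4 is drawn as a double bond on both sides of the arrow.

Now the two molecules. The diazo compound holds a chain of three atoms, C6, N5 and N4, with a double bond from C6 to N5 and another from N5 to N4. As drawn, N5 carries a formal positive charge and N4 a formal negative charge. Beyond N5, C6 bears a methyl ester group and a cyano group, and it has no hydrogen. In the alkene, the double bond joins C2 and C3. C2 bears a methoxy group and one hydrogen, and C3 is a methylene end. The new bonds join C6 to that methylene end and the terminal nitrogen N4 to C2, the carbon with the methoxy group.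

At the saddle point the reacting atoms form a ring of five atoms, and the ester's carbonyl group is s-cis to the reacting C6-N5 double bond.

What is new in the product is a ring of five atoms, made up of C6, N5, N4, C2 and C3, with no formal charge left on it. C6 now bears the ester group, the cyano group, N5 and C3, while C2 bears the methoxy group, one hydrogen, N4 and C3. Both carbons are drawn as stereocentres.

The geometries come from B3LYP-D3(BJ)/def2-SVP; the barriers, electronic energies in the gas phase, count from the separated molecules. From B3LYP-D3(BJ)/def2-SVP to B3LYP-D3(BJ)/def2-TZVP this step's barrier goes from 19.5 kcal/mol to 21.9 kcal/mol: by +2.4 kcal/mol. The 633 steps of its class computed alike show +2.9 kcal/mol in the median for that change, eight of ten between +2.1 kcal/mol and +4.3 kcal/mol: this step lies inside that span. For a next step of this class computed alike: add the class's median to the barrier at B3LYP-D3(BJ)/def2-SVP and allow for 1.4 kcal/mol: so near the sum came to the barrier at B3LYP-D3(BJ)/def2-TZVP in eight of ten or more of these steps. For this step too the sum came within the allowance: 22.4 kcal/mol, 0.5 kcal/mol from its barrier at B3LYP-D3(BJ)/def2-TZVP.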